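Here is the step as drawn: `CC(=O)/[CH:5]=[CH:2]/[C:1](C)(C)[O:7][C:8]#[N:9]>>CC(=O)[C@H:5]([CH:2]=[C:1](C)C)[N:9]=[C:8]=[O:7]`. On the left, C1 carries two methyl groups and the oxygen O7, and O7 is bonded to the cyano group, C8 and N9. C2 bears one hydrogen and is double-bonded to C5, and C5 carries a carbonyl group with a methyl on it. On the right, the nitrogen N9 sits on C5, and both methyl groups are still on C1, now at the end of the alkene. Reading the two sides against each other, N9-C5 forms and O7-C1 breaks. C2-C5 drops to a single bond, C1-C2 rises to a double bond, C8-O7 rises to a double bond, and C8-N9 drops from a triple to a double bond. The step drawn here, read from left to right, is a [3,3]-sigmatropic rearrangement of an allylic cyanate or thiocyanate to an isocyanate or isothiocyanate.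

The saddle point and the minima on both sides were optimised at B3LYP-D3(BJ)/def2-SVP, and every other level here is a single point on those geometries. At the saddle point the reacting atoms form a ring of six atoms, s-cis at the carbonyl group on C5. Anyone planning around this step has two plain questions. How high is the barrier at each level? What does each change of level do to the number? The setting, unless another is named: electronic energy, B3LYP-D3(BJ)/def2-SVP, the gas phase, with a barrier measured from the reactant at its lowest located minimum.

Start with the two single points that change the basis set alone. From B3LYP-D3(BJ)/def2-SVP to B3LYP-D3(BJ)/6-31G(d)//B3LYP-D3(BJ)/def2-SVP the barrier, counted from the reactant at its lowest located minimum, moves by 0.5 kcal/mol: the two values count as about the same; both barriers are in electronic energy in the gas phase. Next, from B3LYP-D3(BJ)/def2-SVP to B3LYP-D3(BJ)/def2-TZVP//B3LYP-D3(BJ)/def2-SVP the barrier, counted from the reactant at its lowest located minimum, falls by 1.4 kcal/mol; both barriers are in electronic energy in the gas phase. Two levels remain, and each changes the functional and the basis set in one go. From B3LYP-D3(BJ)/def2-SVP to M06-2X/6-311+G(d,p)//B3LYP-D3(BJ)/def2-SVP the barrier, counted from the reactant at its lowest located minimum, rises by 8.7 kcal/mol; both barriers are in electronic energy in the gas phase. From B3LYP-D3(BJ)/def2-SVP to ωB97X-D/6-311+G(d,p)//B3LYP-D3(BJ)/def2-SVP the barrier, counted from the reactant at its lowest located minimum, rises by 5.4 kcal/mol; both barriers are in electronic energy in the gas phase.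

What are the barriers themselves, with the geometry's own level at the head and the others in the same order? The barrier in electronic energy above the reactant at its lowest located minimum in the gas phase, always with the saddle point and the minima on both sides as optimised at B3LYP-D3(BJ)/def2-SVP, comes to 10.4 kcal/mol at B3LYP-D3(BJ)/def2-SVP, 9.9 kcal/mol at B3LYP-D3(BJ)/6-31G(d), 9.0 kcal/mol at B3LYP-D3(BJ)/def2-TZVP, 19.1 kcal/mol at M06-2X/6-311+G(d,p) and 15.8 kcal/mol at ωB97X-D/6-311+G(d,p).

Now the energy of the whole step, from the reactant on the left to the isocyanate on the right. For the geometry's own level, the calculation arrives at a -26.8 kcal/mol reaction energy in electronic energy between the reactant and the product, each at its lowest located minimum at B3LYP-D3(BJ)/def2-SVP in the gas phase. The two single points with the other basis sets carry a -24.3 kcal/mol reaction energy in electronic energy between the reactant and the product, each at its lowest located minimum at B3LYP-D3(BJ)/6-31G(d)//B3LYP-D3(BJ)/def2-SVP in the gas phase and a -25.2 kcal/mol reaction energy in electronic energy between the reactant and the product, each at its lowest located minimum at B3LYP-D3(BJ)/def2-TZVP//B3LYP-D3(BJ)/def2-SVP in the gas phase. The remaining two levels come to a -21.0 kcal/mol reaction energy in electronic energy between the reactant and the product, each at its lowest located minimum at M06-2X/6-311+G(d,p)//B3LYP-D3(BJ)/def2-SVP in the gas phase and a -25.4 kcal/mol reaction energy in electronic energy between the reactant and the product, each at its lowest located minimum at ωB97X-D/6-311+G(d,p)//B3LYP-D3(BJ)/def2-SVP in the gas phase.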